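Begin at the reactant end of the path, before any bond has started to change. Two separate molecules stand there, and the whole step is written in their atoms: `[CH:1]#[N+:9][CH2-:3].C[N:7]=[CH2:5]>>C[N:7]1[CH2:3][N:9]=[CH:1][CH2:5]1`.

The step drawn here, read from left to right, is a 1,3-dipolar cycloaddition of a nitrile ylide to an imine.

The ylide, `[CH:1]#[N+:9][CH2-:3]`, is a chain of three heavy atoms. C1 stands at one end of the chain and carries one hydrogen. A triple bond joins it to N9, which carries the formal positive charge. A single bond joins N9 to C3, a methylene end that carries the formal negative charge. Those hydrogens on the two end carbons are all that the ylide bears: C1, N9 and C3 have no substituent.

The imine, `C[N:7]=[CH2:5]`, is just as plain. C5 is a methylene end, joined by a double bond to N7, and N7 bears a methyl group. That methyl group is the one substituent in the whole step, and it stands on a reacting atom.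

Now walk the atoms toward the product, `C[N:7]1[CH2:3][N:9]=[CH:1][CH2:5]1`. Two bonds form. C1-C5 is a new bond between the hydrogen-bearing end of the ylide and the carbon of the imine. C3-N7 is a new bond between the methylene end of the ylide and the nitrogen of the imine. Each end of the ylide thus picks up one atom of the imine's double bond: carbon goes to carbon, and carbon goes to nitrogen. C5-N7 drops to a single bond. No bond breaks outright.

The two molecules become one, and the product is a five-membered ring. Going round it from the nitrogen with the methyl group, the ring runs N7, C3, N9, C1, C5 and back to N7. N9 and C1 remain neighbours, now joined by a double bond, the one double bond in the ring. The formal charges of the ylide are gone, and the product is drawn neutral. C1 keeps its hydrogen, C3 and C5 keep two hydrogens each, and N7 keeps its methyl group.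

How far have C1-C5 and C3-N7 come at the saddle point, and how high does that point stand?

At B3LYP-D3(BJ)/def2-SVP in the gas phase: electronic energies, counted from the complex of the two partners; a bond's progress is the share made of its change in Wiberg bond order between the path's two ends. The barrier comes to 8.9 kcal/mol, the reaction energy to -57.8 kcal/mol. The saddle point in numbers: C1-C5 2.33 Å (bond order 0.29) and C3-N7 2.32 Å (bond order 0.25). The 31 steps of its class, computed alike, have a median of 26% for how far the two forming bonds have come at the saddle point, and eight of ten lie between 25% and 27%; here it is 26% on the mean: this step lies at that median. Halved at the median of their reaction energies, -57.1 kcal/mol, these steps show a median of 26% at the saddle points of the more downhill half and of 27% in the other half: within a point of each other: in this class the two halves do not part; this step is of the more downhill half. Its class beside two others computed alike, in the order of their median reaction energies; each gives that median and the median of how far the bonds have come at the saddle points: this step's own class, 31 steps: -57.1 kcal/mol, 26%; 34 steps of the kind a Diels-Alder reaction of a 2-pyrone with an alkene: -13.6 kcal/mol, 40%; 85 steps of the kind a retro-hetero-Diels-Alder loss of sulfur dioxide from a sultine to a diene: +7.3 kcal/mol, 55%. Eight of ten or more of the steps of this step's class keep within one point of its median; allow for as much on a next step of the class. At the more reliable ωB97M-V/def2-TZVP the median reaction energy for the Diels-Alder reaction of a 2-pyrone with an alkene would be about -21 kcal/mol in place of -13.6 kcal/mol.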